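The question: in the step `CNC(C)(C)[CH2:3][OH:5]>>CNC(C)(C)[CH:3]=[O:5].[H][H]`, which bonds change between the named atoms, how far is its barrier corrected, and what margin belongs to a further step of its class?

The reacting carbon C3 is a methylene carbon that carries the hydroxyl group, with O5 as its oxygen and H5 as its hydrogen. Next to C3 stands a quaternary carbon that bears two methyl groups and a methylamino group. A hydrogen-hydrogen bond forms, a carbon-hydrogen bond breaks, a hydrogen-oxygen bond breaks and a carbon-oxygen single bond becomes a double bond: this pattern the step shares with the other members of its class, steps that start from one molecule, all from two public data sets, all recomputed at one level. In the steps of one class the same bonds change and the same ones share an atom; the members have at most 9 non-hydrogen atoms.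

The reactant `CNC(C)(C)[CH2:3][OH:5]` is a neutral, open-chain amino alcohol, with a secondary amine and a primary alcohol on neighbouring carbons. The two hydrogens that react stand on adjacent heavy atoms: H3 on C3 and H5 on O5. C3 also carries a second hydrogen, which has no label and no bond on the list of changes. Two bonds break, C3-H3 and O5-H5, and one forms, H5-H3, which gives the hydrogen molecule `[H][H]`. At the saddle point the reacting atoms C3, H3, H5 and O5 make up a ring of four atoms. In the aldehyde `CNC(C)(C)[CH:3]=[O:5]`, C3-O5 has risen to a double bond, C3 bears one hydrogen and O5 bears none.

Measured from the minimum at the reactant end of the path, the two barriers share one level, B3LYP-D3(BJ)/def2-SVP, which also gave geometries and harmonic frequencies; the gas counts as ideal, 1 atm, 298.15 K; in this class one molecule passes through the saddle point. To reach a free energy of activation the electronic barrier is corrected for zero-point energy, for thermal enthalpy and, through minus the temperature times its change, for entropy. This step has an electronic barrier of 87.4 kcal/mol; in free energy it stands at 81.7 kcal/mol: a correction of -5.7 kcal/mol. In the 102 steps counted for this class the median correction is -5.9 kcal/mol, four in five from -6.9 kcal/mol to -5.4 kcal/mol; this step's correction lies inside that range. With 5.9 kcal/mol taken off, the electronic barrier met the barrier in free energy within 1.0 kcal/mol in at least four of five counted steps; the same serves for a further step of the class. Here: 87.4 kcal/mol less 5.9 kcal/mol leaves 81.5 kcal/mol, against 81.7 kcal/mol computed: 0.2 kcal/mol apart, inside the margin.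

How often such an estimate holds was counted on some computed cases of the class; for further cases it may hold less often.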